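In `C/[C-:6]=C(\N)[N+:7](N)(N)[CH3:9]>>C[C:6](=C(N)[N:7](N)N)[CH3:9]`, C6 carries a methyl group and the formal negative charge, and N7 carries the formal positive charge, the methyl group C9 and two amino groups. In this step, as in every member of its class, a carbon-carbon bond forms and a carbon-nitrogen bond breaks; the members are steps that start from one molecule, all from a public data set and recomputed here. The sorting looks at the changing bonds and at which of them share an atom, at nothing beyond in the molecule; the members hold up to 10 non-hydrogen atoms.

What links the two reacting atoms? One carbon lies between them: C6 is joined to it by a double bond, and N7 by a single bond. This linking carbon also bears an amino group. C6 and N7 have no bond to each other in the reactant, so the path from one to the other as drawn runs through that carbon.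

Which bonds change? C9 is the atom that the two changing bonds share. C9-N7 breaks and C9-C6 forms, and the methyl group C9 passes from nitrogen to carbon.

What is new in the product, `C[C:6]([CH3:9])=C(N)[N:7](N)N`? Its new bond is C9-C6, and C6 now bears two methyl groups. N7 now has three bonds, to its two amino groups and to the linking carbon, and the two formal charges of the reactant are gone.

Counted from the minimum at the reactant end of the path: electronic energies, gas phase, geometries from B3LYP-D3(BJ)/def2-SVP throughout.

At M06-2X/def2-TZVP this step's barrier is 44.6 kcal/mol, at ωB97M-V/def2-TZVP 44.4 kcal/mol: a move by -0.2 kcal/mol.

Over 155 steps of the class, computed alike, that change has a median of -0.4 kcal/mol; its middle eight tenths run from -1.3 kcal/mol to +1.2 kcal/mol: this step lies inside that span.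

The class's median move is small, -0.4 kcal/mol, so it is the allowance that counts; what carries over to a next step computed alike is the barrier at M06-2X/def2-TZVP plus the class's median, with an allowance of 1.6 kcal/mol, as an estimate of the barrier at ωB97M-V/def2-TZVP: the sum lay that near in eight of ten or more of the steps counted.

This step's own barriers, 44.6 kcal/mol at M06-2X/def2-TZVP and 44.4 kcal/mol at ωB97M-V/def2-TZVP, differ by 0.2 kcal/mol; the class's median added gives a sum of 44.2 kcal/mol, 0.2 kcal/mol away: within the allowance.

The 155 steps counted include this step.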